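Two bonds have to be made in `c1ccc([C:6]#[N+:5][S-:3])cc1.CC[C:8]#[C:7]C>>CC[c:8]1[s:3][n:5][c:6](-c2ccccc2)[c:7]1C`: C6-C7 and S3-C8. No bond has to break outright. C6-N5 and C7-C8, both drawn as triple bonds on the left, remain as bonds of the ring on the right. In `[S-:3][N+:5]#[C:6]c1ccccc1`, C6 carries the phenyl group and is joined through N5 to S3; N5 bears the formal positive charge and S3 the formal negative one. In `C[C:7]#[C:8]CC`, C7 carries the methyl group and C8 the ethyl group. C6 and S3 are the two ends of the chain C6, N5, S3, and C7 and C8 are the two ends of the alkyne's triple bond, so each end of one partner has to meet an end of the other. The alkyne is unsymmetrical, and the drawing fixes the pairing: C6 goes to the methyl-bearing C7, S3 to the ethyl-bearing C8. The product carries no formal charges. It has a five-membered ring of sulfur, nitrogen and three carbons. S3 is bonded there to N5 and C8, and C6 to N5 and C7, which leaves N5 between S3 and C6 as in the starting chain. The step drawn here, read from left to right, is a 1,3-dipolar cycloaddition of a nitrile sulfide to an alkyne. Two questions stand open for this step: where the transition state lies and how high it stands.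

The setting, unless another is named: electronic energy, B3LYP-D3(BJ)/def2-SVP, the gas phase, with a barrier measured from the complex of the two partners. Charges are IAO charges and bond orders are Wiberg bond orders in the IAO basis. Take the two forming bonds, C6-C7 and S3-C8: at 2% of the stretch of the path in which the bonds change, the electronic energy at B3LYP-D3(BJ)/def2-SVP in the gas phase is 14.6 kcal/mol above the complex of the two partners, with C6-C7 at 2.66 Å (bond order 0.06), S3-C8 at 2.88 Å (0.08). Where does the transition state lie? In the calculation, 24% of the stretch of the path in which the bonds change lies before the transition state. How far have the forming bonds come there? At the transition state the two forming bonds stand, on average, at 20% of their change in bond order; under 40% counts as early and over 60% as late, so it is early; the per cent of the stretch measures something else, the place on the way. How high is that saddle point? The path carries a barrier that comes to 19.0 kcal/mol above the complex of the two partners, in electronic energy at B3LYP-D3(BJ)/def2-SVP in the gas phase. Beside it stands a barrier that comes to 20.9 kcal/mol above the complex of the two partners, in electronic energy at ωB97M-V/def2-TZVP//B3LYP-D3(BJ)/def2-SVP in the gas phase. Along the path the bonds change in one stage.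

The ring closes through S3, N5, C6, C7 and C8. Now back to C6-C7 and S3-C8: at 74% of the stretch of the path in which the bonds change, the electronic energy at B3LYP-D3(BJ)/def2-SVP in the gas phase is 26.7 kcal/mol below the complex of the two partners, with C6-C7 at 1.56 Å (bond order 1.03), S3-C8 at 2.19 Å (0.90). The path goes on beyond the point at 74% of that stretch: the energy there is still 40.1 kcal/mol above the minimum at the product end of the path. The step has a reaction energy of -66.8 kcal/mol between the minima at the two ends of the path, in electronic energy at B3LYP-D3(BJ)/def2-SVP in the gas phase. B3LYP-D3(BJ)/def2-SVP puts this step's reaction energy too high: on the same geometries ωB97M-V/def2-TZVP gives -75.8 kcal/mol.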